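The bonds that must be made and broken are named by the atom labels of the reaction as drawn, `Cc1ccc([C:10](=[O:9])[CH:1]=[C:7]=[O:4])cc1.C[C:2](C(F)(F)F)=[O:6]>>Cc1ccc([C:10]2=[CH:1][C:7](=[O:4])[O:6][C@:2](C)(C(F)(F)F)[O:9]2)cc1`. As drawn, from left to right, this step is a [4+2] cycloaddition of an alpha-oxoketene with a carbonyl compound to a 1,3-dioxin-4-one. Two bonds form: O9-C2 and C7-O6. Each of them joins the two molecules, and no bond breaks outright, as every atom keeps the neighbours it had in its own molecule. The ketene `Cc1ccc([C:10](=[O:9])[CH:1]=[C:7]=[O:4])cc1` is a chain of three carbon atoms. C10 carries a benzene ring with a methyl group in the para position and a double bond to O9. C10 is single-bonded to C1, which bears one hydrogen. C1 is double-bonded to C7, and C7 is double-bonded to O4. The four atoms O9, C10, C1 and C7 form the stretch of the chain that takes up the second molecule at its two ends, O9 and C7. The ketone `C[C:2](=[O:6])C(F)(F)F` offers C2 and O6: C2 carries a methyl group, a trifluoromethyl group and a double bond to O6. O9 bonds to C2, and O6 bonds to C7. C2-O6 drops to a single bond, and O9-C10 drops to a single bond. C1-C7 drops to a single bond, and C10-C1 rises to a double bond. New in `Cc1ccc([C:10]2=[CH:1][C:7](=[O:4])[O:6][C@:2](C)(C(F)(F)F)[O:9]2)cc1` is a six-membered ring of C10, C1, C7, O6, C2 and O9. C2 now bears four different groups, O9, O6, the methyl group and the trifluoromethyl group, and is drawn as a stereocentre of one configuration. C7 now bears O6 in the ring and O4 as a carbonyl oxygen outside it. Electronic energies in the gas phase, barriers from the complex of the two partners; both levels on geometries from B3LYP-D3(BJ)/def2-SVP. The two molecules first bind to a complex that lies 8.0 kcal/mol below them at M06-2X/def2-TZVP; from the separated molecules the saddle point stands at 5.0 kcal/mol: the barriers here count from the complex, where the climb starts. This step's barrier reads 13.0 kcal/mol at M06-2X/def2-TZVP and 11.5 kcal/mol at ωB97M-V/def2-TZVP, a move by -1.5 kcal/mol. The 248 steps of its class computed alike show -1.1 kcal/mol in the median for that change, eight of ten between -1.5 kcal/mol and -0.7 kcal/mol: this step lies at the lower edge of that span. Add the class's median to a barrier at M06-2X/def2-TZVP: in eight of ten or more of these steps the sum lay within 0.4 kcal/mol of the barrier at ωB97M-V/def2-TZVP; on a next step of the class allow for as much. For this step the sum is 11.9 kcal/mol and the barrier at ωB97M-V/def2-TZVP 11.5 kcal/mol: 0.4 kcal/mol apart, within the allowance; taken as it is, the barrier at M06-2X/def2-TZVP misses that at ωB97M-V/def2-TZVP by 1.5 kcal/mol; this step is one of the 248 steps counted.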